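What sits on the reacting atoms? The drawing says it before any calculation does: `O=CCC[C:9](CCC=O)=[O+:7][O-:2].[NH3:3]>>O=CCC[C:9](CCC=O)([O:7][OH:2])[NH2:3]`. Partner A is `O=CCC[C:9](CCC=O)=[O+:7][O-:2]`, which bears O2, O7 and C9, and partner B is `[NH3:3]`, which bears N3 and H3. C9 bears two identical chains, each made of two methylene groups and ending in an aldehyde group, and it carries no hydrogen. O7 stands between C9 and O2, with the formal positive charge on O7 and the formal negative charge on O2. N3 bears hydrogens and a lone pair, and nothing else.

The step drawn here, read from left to right, is an addition of an N-H bond across a carbonyl oxide.

What has to change? Two bonds form, C9-N3 and O2-H3, and one breaks, N3-H3. The drawn double bond C9-O7 drops to a single bond. The drawing leaves the sequence open. Does N3 attach to C9 while H3 still sits on N3? Does anything stop between the two ends?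

Which partner gives electrons? One place to start is the pair of frontier gaps: the gap from the HOMO of partner A to the LUMO of partner B at B3LYP-D3(BJ)/def2-SVP, 7.7 eV, is larger than the gap from the HOMO of partner B to the LUMO of partner A at B3LYP-D3(BJ)/def2-SVP, 5.3 eV. Charges are the next test, and their terms need fixing: charges are IAO charges and bond orders are Wiberg bond orders in the IAO basis, at B3LYP-D3(BJ)/def2-SVP. Does N3 hand over charge on its way to C9? The calculation has N3 with a charge of -0.72 e at the reactant end of the path and N3 with a charge of -0.62 e at the transition state.

What does the saddle point look like? The optimised structure carries a single imaginary frequency of 196i cm-1 and shows C9-N3 at 2.18 Å and O2-H3 at 2.06 Å and N3-H3 at 1.03 Å at the transition state. Lengths alone leave the progress of each bond unsettled, so the bond orders come next. C9-N3 has covered 27% of the way to its product bond order, while O2-H3 has covered 2% of the way to its product bond order and N3-H3 has covered 3% of the way to its product bond order. And the sequence along the path? Along the path C9-N3 changes before O2-H3, and along the path N3-H3 and O2-H3 change together. Is there a pause anywhere on the way? Along the path the bonds change in one stage. Where between the two ends does the saddle point lie? On average the three forming and breaking bonds stand at 11% of their change in bond order at the transition state, and the transition state is early.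

Only now does the question of height arise, and it needs a stated convention: here the level is PBE0-D3(BJ)/def2-SVP//B3LYP-D3(BJ)/def2-SVP in the gas phase, energies are told in electronic energy and a barrier is measured from the complex of the two partners, save where something else is named. The calculation gives a 5.3 kcal/mol barrier above the complex of the two partners, in electronic energy at PBE0-D3(BJ)/def2-SVP//B3LYP-D3(BJ)/def2-SVP in the gas phase. And where does the step end? The two minima are separated by a reaction energy of -32.0 kcal/mol between the minima at the two ends of the path, in electronic energy at PBE0-D3(BJ)/def2-SVP//B3LYP-D3(BJ)/def2-SVP in the gas phase.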